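`C[C:8]1=[N+:1]([O-:7])CCC1.C/[CH:2]=[CH:4]\OC(F)(F)F`

Two new bonds have to be made, C8-C4 and O7-C2, in `C[C:8]1=[N+:1]([O-:7])CCC1.C/[CH:2]=[CH:4]\OC(F)(F)F>>C[C@@:8]12CCC[N:1]1[O:7][C@H:2](C)[C@@H:4]2OC(F)(F)F`. C8-N1 drops to a single bond, and C4-C2 drops to a single bond. The drawn product has two five-membered rings that share C8-N1, with the trifluoromethoxy group on C4 and a methyl group on C2. As drawn, from left to right, this step is a 1,3-dipolar cycloaddition of a nitrone to an alkene. At the transition state the reacting atoms form a ring of five atoms, and its shape is endo.

What has to be known before anyone can say how high this saddle point stands? Which kind of energy is meant, and from which zero is it counted? Unless the sentence names something else, read every energy as electronic energy at ωB97M-V/def2-TZVP on geometries from B3LYP-D3(BJ)/def2-SVP in the gas phase and every barrier as measured from the separated molecules. On that convention the calculation finds a barrier of 13.8 kcal/mol in electronic energy above the separated molecules at ωB97M-V/def2-TZVP//B3LYP-D3(BJ)/def2-SVP in the gas phase.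

That number covers electronic energy alone, so what happens once the vibrations of the nuclei enter the count? Next comes a barrier of 15.3 kcal/mol in electronic energy with zero-point energy above the separated molecules at ωB97M-V/def2-TZVP//B3LYP-D3(BJ)/def2-SVP in the gas phase. And with heat terms on top? The answer is a barrier of 14.5 kcal/mol in enthalpy above the separated molecules at ωB97M-V/def2-TZVP//B3LYP-D3(BJ)/def2-SVP in the gas phase. A sceptic then asks for free energy, and the harmonic treatment brings a barrier of 29.3 kcal/mol in free energy (harmonic, 1 atm) above the separated molecules at ωB97M-V/def2-TZVP//B3LYP-D3(BJ)/def2-SVP in the gas phase.

How much of that depends on the way soft vibrations are handled? The treatment of low modes after Grimme places the entropy of each vibration between that of a harmonic oscillator and that of a free rotor, closer to the rotor the softer the vibration, and it leaves zero-point energy and enthalpy harmonic. With this treatment the count arrives at a barrier of 30.0 kcal/mol in free energy (low modes after Grimme, 1 atm) above the separated molecules at ωB97M-V/def2-TZVP//B3LYP-D3(BJ)/def2-SVP in the gas phase.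

Does the standard state matter as well? A change of standard state gives a barrier of 27.4 kcal/mol in free energy (harmonic, 1 M) above the separated molecules at ωB97M-V/def2-TZVP//B3LYP-D3(BJ)/def2-SVP in the gas phase. The softened vibrations on that same footing give a barrier of 28.1 kcal/mol in free energy (low modes after Grimme, 1 M) above the separated molecules at ωB97M-V/def2-TZVP//B3LYP-D3(BJ)/def2-SVP in the gas phase.

One question remains open: where does the count start? The two partners can also be taken as the complex they form, and from there the calculation has a barrier of 21.4 kcal/mol in electronic energy above the complex of the two partners at ωB97M-V/def2-TZVP//B3LYP-D3(BJ)/def2-SVP in the gas phase. How far apart do the two zeros lie? Counted from the complex of the two partners the barrier in electronic energy at B3LYP-D3(BJ)/def2-SVP in the gas phase is 10.9 kcal/mol higher than counted from the separated molecules. One caution: in a basis of this size each partner borrows the other's basis functions once the two are close, which lowers the complex and the transition state by a few kcal/mol against the separated molecules (basis-set superposition). Free energy from the complex comes out as a barrier of 23.9 kcal/mol in free energy (low modes after Grimme, 1 atm) above the complex of the two partners at ωB97M-V/def2-TZVP//B3LYP-D3(BJ)/def2-SVP in the gas phase.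

And where does the step lead?

The step ends with a reaction energy that comes to -22.3 kcal/mol in electronic energy between the minima at the two ends of the path at ωB97M-V/def2-TZVP//B3LYP-D3(BJ)/def2-SVP in the gas phase. The path closes with a reaction energy that comes to -14.3 kcal/mol in electronic energy between the minima at the two ends of the path at B3LYP-D3(BJ)/def2-SVP in the gas phase.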